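Look at the two molecules as drawn before you think about any energy. The diene `[CH2:9]=[CH:2]/[CH:6]=[CH:3]/Cl` carries a chlorine on C3, and its other end, C9, is a plain methylene end. The aldehyde `[O:4]=[CH:5]C1CC1` has a cyclopropyl ring on its carbonyl carbon C5, next to the oxygen O4. What has to happen? C9-C5 forms and C3-O4 forms. C9-C2 and C6-C3 each drop to a single bond, C2-C6 rises to a double bond, and C5-O4 drops to a single bond. The product `Cl[C@H]1C=CC[C@@H](C2CC2)O1` is a six-membered ring with one oxygen in it. At the saddle point the reacting atoms form a ring of six atoms, and the approach is endo.

What would you expect for the climb? The forecaster reasoned that chlorine should change the diene only weakly. It thought the cyclopropyl group would push electrons into the carbonyl group and make the aldehyde a weaker partner. With nothing pulling on the aldehyde and nothing pushing on the diene, the barrier was expected to stay fairly high for a thermal reaction with no catalyst. For the reaction energy the forecaster argued that two pi bonds would be traded for two sigma bonds, so that energy should be released. It expected the release to be damped by the strong carbonyl pi bond and by the lost conjugation of the diene.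

Now you need a convention: energies are given in electronic energy at ωB97M-V/def2-TZVP//B3LYP-D3(BJ)/def2-SVP in the gas phase, unless something else is named, and a barrier is counted from the separated molecules. For this saddle point the calculation gives a barrier in electronic energy above the separated molecules at ωB97M-V/def2-TZVP//B3LYP-D3(BJ)/def2-SVP in the gas phase that comes to 27.7 kcal/mol. On the height, the blind forecast of 27.0 kcal/mol for the barrier in electronic energy above the separated molecules at ωB97M-V/def2-TZVP//B3LYP-D3(BJ)/def2-SVP in the gas phase lies 0.7 kcal/mol under the calculated value and counts as a hit. Across to the product you find a reaction energy in electronic energy between the separate, relaxed molecules of the two sides at ωB97M-V/def2-TZVP//B3LYP-D3(BJ)/def2-SVP in the gas phase that comes to -27.5 kcal/mol. The blind forecast of -17.0 kcal/mol for the reaction energy in electronic energy between the separate, relaxed molecules of the two sides at ωB97M-V/def2-TZVP//B3LYP-D3(BJ)/def2-SVP in the gas phase lies 10.5 kcal/mol over the calculated value.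

From where else can you count? The two partners form a complex, and from it the same saddle point has a barrier in electronic energy above the complex of the two partners at ωB97M-V/def2-TZVP//B3LYP-D3(BJ)/def2-SVP in the gas phase that comes to 29.6 kcal/mol. At the geometry's own level, counted from the complex of the two partners the barrier in electronic energy at B3LYP-D3(BJ)/def2-SVP in the gas phase is 4.3 kcal/mol higher than counted from the separated molecules. The depth of the complex is no sharp number here: in a double-zeta basis close partners borrow each other's basis functions, and that lowers both the complex and the transition state by a few kcal/mol against the separated molecules.

What do other levels make of the same geometries? Side by side, with the saddle point and the minima on both sides kept as optimised at B3LYP-D3(BJ)/def2-SVP, the barrier in electronic energy above the separated molecules in the gas phase comes to 23.8 kcal/mol at B3LYP-D3(BJ)/def2-SVP, 25.7 kcal/mol at M06-2X/6-31G(d), 29.0 kcal/mol at ωB97X-D/def2-TZVP and 27.7 kcal/mol at ωB97M-V/def2-TZVP. Taken as shifts, set against B3LYP-D3(BJ)/def2-SVP, M06-2X/6-31G(d)//B3LYP-D3(BJ)/def2-SVP raises the barrier, counted from the separated molecules, by 2.0 kcal/mol, both in electronic energy in the gas phase. Likewise, set against B3LYP-D3(BJ)/def2-SVP, ωB97X-D/def2-TZVP//B3LYP-D3(BJ)/def2-SVP raises the barrier, counted from the separated molecules, by 5.3 kcal/mol, both in electronic energy in the gas phase.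

And a surrounding medium? For toluene, going from the gas phase to the SMD (solvation model based on density) continuum model of toluene at B3LYP-D3(BJ)/def2-SVP, in electronic energy, moves the barrier, counted from the separated molecules, by 0.3 kcal/mol, which counts as about the same. For acetonitrile, going from the gas phase to the SMD (solvation model based on density) continuum model of acetonitrile at B3LYP-D3(BJ)/def2-SVP, in electronic energy, moves the barrier, counted from the separated molecules, by 0.1 kcal/mol, which counts as about the same.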